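Student: Which bonds are made and broken in `COc1ccccc1[C:5]1=[C:7](C(F)(F)F)[CH2:9][S:1](=O)(=O)[CH2:4]1>>COc1ccccc1[C:5]([C:7](C(F)(F)F)=[CH2:9])=[CH2:4].O=[S:1]=O`, and what stands on each side of it?

Tutor: Two bonds break, C9-S1 and C4-S1, and both belong to the sulfur S1. No pair of atoms that stands apart on the left is joined by a new bond on the right; what the product side has in their place is a change among the carbon-carbon bonds. As drawn, from left to right, this step is a cheletropic loss of sulfur dioxide from a 3-sulfolene to a diene.

Take the left side: a single molecule, `COc1ccccc1[C:5]1=[C:7](C(F)(F)F)[CH2:9][S:1](=O)(=O)[CH2:4]1`, with a five-membered ring made of one sulfur and four carbons. The sulfur belongs to a sulfone group, with two oxygen atoms on it. In the ring, S1 stands between two methylene carbons, C4 and C9, and the ring double bond joins C5 and C7. C5 bears a phenyl ring with a methoxy group ortho to the point of attachment, and C7 bears a trifluoromethyl group.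

The right side holds two molecules. One is sulfur dioxide, `O=[S:1]=O`, which is S1 with its two oxygen atoms. The other is the open-chain diene `[CH2:4]=[C:5]([C:7](=[CH2:9])C(F)(F)F)c1ccccc1OC`, whose four-carbon backbone runs C4, C5, C7, C9. C9-C7 rises to a double bond. C5-C4 rises to a double bond. C7-C5 drops to a single bond. C4 and C9 end as the two terminal methylene carbons of the diene.

The two reaction energies told here are taken between the separate, relaxed molecules of the two sides, as the product side's energy less the reactant side's; energies, geometries and harmonic frequencies alike come from B3LYP-D3(BJ)/def2-SVP, gas phase; throughout this class one molecule becomes two. For this step the calculation gives a reaction energy of 9.8 kcal/mol in electronic energy and of 6.4 kcal/mol with zero-point energy: its correction is -3.4 kcal/mol. Zero-point energy is what vibrations hold even at absolute zero; one molecule ends as two, so some vibrations have turned into free motion, and the product side holds less zero-point energy. For the 8,144 computed steps of whatever class in which one molecule becomes two, the largest with 24 non-hydrogen atoms, the median correction is -3.8 kcal/mol, four in five from -5.0 kcal/mol to -2.4 kcal/mol; so a step of no known class is estimated by its electronic reaction energy less 3.8 kcal/mol, with 1.4 kcal/mol as the margin. In this one class 493 steps are counted: median correction -3.5 kcal/mol, four fifths of them between -3.8 kcal/mol and -3.2 kcal/mol; the step told here stands inside that range. The reaction energy with zero-point energy of a further step of this class is estimated by its electronic reaction energy less 3.5 kcal/mol, the margin being 0.3 kcal/mol (how far that range reaches from its median); both margins are on the correction between the two kinds of energy, neither on the level's own error. Here the rule by the count of molecules yields 6.0 kcal/mol and the calculation 6.4 kcal/mol: a gap of 0.4 kcal/mol, inside that rule's margin of 1.4 kcal/mol. By the class's rule the estimate is 9.8 kcal/mol less 3.5 kcal/mol, or 6.3 kcal/mol: a gap of 0.1 kcal/mol to the computed 6.4 kcal/mol, inside that rule's margin of 0.3 kcal/mol; of the two the class's rule lands nearer. This step's electronic reaction energy is better taken from ωB97M-V/def2-TZVP, which on the same geometries gives +18.0 kcal/mol.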